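Exam question: trace the step `C[Se@@:7]([CH2:2][C:4](c1cccc([N+](=O)[O-])c1)=[CH2:1])=[O:9]>>C[Se:7][O:9][CH2:1][C:4](c1cccc([N+](=O)[O-])c1)=[CH2:2]` from the reactant end of its path to the product end, and state where the transition state lies and how high the barrier is.

On the left, Se7 carries a methyl group, O9 through a double bond, and the methylene carbon C2. C2 is joined to C4. C4 bears a phenyl ring with a nitro group in the meta position and, through a double bond, the methylene end C1. On the right, Se7 still carries the methyl group and is tied to O9 by a single bond. O9 is bonded to C1, C1 is singly bonded to C4, and C4 carries the same ring and a double bond to C2.

Reading the two sides against each other, C1-O9 forms and C2-Se7 breaks. C4-C2 rises to a double bond, C1-C4 drops to a single bond, and Se7-O9 drops to a single bond. Se7 stays bonded to O9 on both sides, and the methyl group stays on Se7. The atoms C1, C4, C2, Se7 and O9 are the reacting atoms, and at the transition state they form a ring of five atoms.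

As drawn, from left to right, this step is a [2,3]-sigmatropic rearrangement of an allylic sulfoxide or selenoxide (the Mislow-Evans type).

The atoms to watch along the path are C1 and O9 on one side, C2 and Se7 on the other. For the energies, unless something else is named, an energy here is an electronic energy at B3LYP-D3(BJ)/def2-SVP in the gas phase, and a barrier is counted from the minimum at the reactant end of the path. The bond orders are of Wiberg's kind, in the IAO basis. For the pair C1-O9 and C2-Se7, once 27% of the stretch of the path in which the bonds change lies behind, the electronic energy at B3LYP-D3(BJ)/def2-SVP in the gas phase has come to 5.7 kcal/mol above the minimum at the reactant end of the path; C1-O9 measures 2.32 Å (bond order 0.18), C2-Se7 measures 2.32 Å (0.59).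

Where does the transition state lie? The transition state is reached at 43% of the stretch of the path in which the bonds change.

How high is the barrier? The climb comes out as a barrier of 7.4 kcal/mol above the minimum at the reactant end of the path, in electronic energy at B3LYP-D3(BJ)/def2-SVP in the gas phase. The same structure carries a barrier of 15.2 kcal/mol above the minimum at the reactant end of the path, in electronic energy at ωB97M-V/def2-TZVP//B3LYP-D3(BJ)/def2-SVP in the gas phase.

How far along in bond order does the transition state stand? At the transition state the two forming and breaking bonds stand, on average, at 38% of their change in bond order; under 40% counts as early and over 60% as late, so it is early; the per cent of the stretch measures something else, the place on the way.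

Then the two bonds to look at are again C1-O9 and C2-Se7, and once 74% of the stretch of the path in which the bonds change lies behind, the electronic energy at B3LYP-D3(BJ)/def2-SVP in the gas phase has come to 3.5 kcal/mol below the minimum at the reactant end of the path; C1-O9 measures 1.60 Å (bond order 0.81), C2-Se7 measures 2.68 Å (0.17).

The point at 74% of that stretch is not the path's end: its energy stands 16.2 kcal/mol above the minimum at the product end of the path. The step has a -19.7 kcal/mol reaction energy between the minima at the two ends of the path, in electronic energy at B3LYP-D3(BJ)/def2-SVP in the gas phase.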